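What does the step `[H]/N=[CH:3]/[NH:5]C=O>>[H][H].N=[C:3]=[N:5]C=O` do to the bonds at its reacting atoms, and which atoms do those bonds join? As drawn, the reactant is a formamidine: C3 carries H3 and a double bond to an imine nitrogen with one hydrogen of its own, N5 carries H5 and a formyl group, and a single bond joins C3 to N5. A hydrogen-hydrogen bond forms, a carbon-hydrogen bond breaks, a hydrogen-nitrogen bond breaks and a carbon-nitrogen single bond becomes a double bond: this step and the other members of its class, steps that start from one molecule, taken from two public data sets and computed anew, share this pattern of bonds. Of a structure only the changing bonds, and which of them have an atom in common, decide on membership; 8 non-hydrogen atoms is the largest member's size. The two reacting hydrogens, H3 and H5, stand on neighbouring atoms of the chain. C3-H3 breaks at C3 and N5-H5 breaks at N5. H3-H5 forms between these same two hydrogens and gives the molecular hydrogen `[H][H]`, one of the two products of the single reactant. At the saddle point H3, C3, N5 and H5 form a ring of four atoms. C3-N5 rises to a double bond. The other product is the carbodiimide `N=[C:3]=[N:5]C=O`: C3 now bears no hydrogen and has two double bonds, one to N5 and one to the imine nitrogen, and N5 bears the formyl group as its only substituent. One level throughout, B3LYP-D3(BJ)/def2-SVP, gas phase, geometries and harmonic frequencies included; in this class one molecule passes through the saddle point; each barrier is taken from the minimum at the reactant end of the path. Zero-point energy is what a molecule's vibrations keep at absolute zero; a barrier takes in its change from starting point to saddle point. In electronic energy the barrier is 96.5 kcal/mol, with zero-point energy 88.1 kcal/mol: this step's correction comes to -8.4 kcal/mol. Four in five of 50 counted steps of the class show a correction from -8.1 kcal/mol to -6.3 kcal/mol, median -6.8 kcal/mol; this step's correction lies under that range. With 6.8 kcal/mol taken off, the electronic barrier met the barrier with zero-point energy within 1.3 kcal/mol in at least four of five counted steps; the same serves for a further step of the class. For this step the median correction gives 89.7 kcal/mol, the computed barrier 88.1 kcal/mol: a gap of 1.6 kcal/mol, outside the margin.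

How often such an estimate holds was counted on some computed cases of the class; for further cases it may hold less often.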